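Each reacting carbon in `[CH:9]#[CH:1].Brc1ccc([S:8][OH:7])cc1>>Brc1ccc([S@@:8]([CH:1]=[CH2:9])=[O:7])cc1` bears one hydrogen atom, and C1 and C9 are joined by a triple bond in the acetylene `[CH:9]#[CH:1]`. The partner `[OH:7][S:8]c1ccc(Br)cc1` is a sulfenic acid: its sulfur atom S8 bears O7 and a benzene ring with a bromine atom para to S8, and O7 bears H7. The step drawn here, read from left to right, is a syn addition of a sulfenic acid to an alkyne over five centres, giving the vinyl sulfoxide. Two bonds form and one breaks. O7-H7 breaks, C9-H7 forms at one alkyne carbon, and C1-S8 forms at the other. The product `[CH2:9]=[CH:1][S@@:8](=[O:7])c1ccc(Br)cc1` has a vinyl group on sulfur: C9-C1 is drawn as a double bond, C9 is a methylene end bearing the former H7 and its original hydrogen, and C1 bears S8 and one hydrogen. S8 is a sulfoxide sulfur and a drawn stereocentre, bonded to C1 and the ring, with a double bond to O7. Geometries from B3LYP-D3(BJ)/def2-SVP; on them electronic energies in the gas phase, barriers from the separated molecules. This step's barrier reads 13.0 kcal/mol at B3LYP/def2-SVP and 8.0 kcal/mol at B3LYP-D3(BJ)/def2-SVP, a move by -5.0 kcal/mol. Computed alike, 338 steps of its class show a median move of -6.4 kcal/mol; between -9.1 kcal/mol and -5.1 kcal/mol fall eight of ten moves: this step lies over the upper end of that span. For a next step of this class computed alike, add the class's median to its barrier at B3LYP/def2-SVP and allow 2.7 kcal/mol either way for the barrier at B3LYP-D3(BJ)/def2-SVP: in the class itself that held for eight of ten or more of the steps. This step's own barriers, 13.0 kcal/mol at B3LYP/def2-SVP and 8.0 kcal/mol at B3LYP-D3(BJ)/def2-SVP, differ by 5.0 kcal/mol; the sum comes to 6.6 kcal/mol with the median, 1.4 kcal/mol away: within the allowance; the allowance is the greater distance from the median to an end of the span, so a step past the end nearer the median may still lie within it. The 338 steps counted include this step.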